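Which atoms of this step bond to which, and what margin do I keep when I carry its number to a further step of the class?

Let's begin with the groups on the reacting atoms, in the step as drawn: `CC(=O)[N-:7][N+:3](C)=[CH2:9].CS[C:8]#[CH:2]>>CS[C:8]1=[CH:2][CH2:9][N:3](C)[N:7]1C(C)=O`. As drawn, from left to right, this step is a 1,3-dipolar cycloaddition of an azomethine imine to an alkyne.

In the azomethine imine `[CH2:9]=[N+:3](C)[N-:7]C(C)=O`, N7 bears the formal negative charge and an acetyl group. Its neighbour N3 bears the formal positive charge and a methyl group, and it is double-bonded to C9, a methylene end with two hydrogens. The alkyne `[CH:2]#[C:8]SC` is terminal: C2 bears one hydrogen, and C8 bears a methylthio group through its sulfur. The product `CS[C:8]1=[CH:2][CH2:9][N:3](C)[N:7]1C(C)=O` is a neutral five-membered ring of three carbons and two adjacent nitrogens. Two new bonds stand on this side: C9-C2 forms between the methylene end and the hydrogen-bearing alkyne carbon, and N7-C8 forms between the acetylated nitrogen and the sulfur-bearing alkyne carbon. C9-N3 drops to a single bond, and C2-C8 drops from a triple to a double bond. The formal charges on N7 and N3 are gone.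

One set of geometries, optimised at B3LYP-D3(BJ)/def2-SVP, serves both levels; the comparison is of electronic energies in the gas phase; by reaction energy is meant the difference between the separate, relaxed molecules of the two sides. At M06-2X/def2-TZVP this step's reaction energy is -58.4 kcal/mol; at ωB97M-V/def2-TZVP it is -61.6 kcal/mol; that is a shift of -3.2 kcal/mol. Among the 137 steps counted for this class, the shift has a median of -3.2 kcal/mol, eight of ten from -4.0 kcal/mol to -2.5 kcal/mol; among those counted, this step lies inside that span. Given a further step of the class, take 3.2 kcal/mol off the value at M06-2X/def2-TZVP, and the result estimates that step's reaction energy at ωB97M-V/def2-TZVP, give or take 0.8 kcal/mol (how far that span reaches from its median); the margin tells how well the one level can stand in for the other in this class, not how accurate either is. On this step -58.4 kcal/mol less 3.2 kcal/mol gives -61.6 kcal/mol, which is the value computed at ωB97M-V/def2-TZVP to the tenth.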